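Which groups sit on or next to the reacting atoms? The reaction as drawn is `N#C[C:6]1=[CH:10][C@@H:5]2[CH:7]=[CH:2][C@@:4]1(Cl)[CH2:11][CH2:3]2>>N#C[c:6]1[c:4](Cl)[cH:2][cH:7][cH:5][cH:10]1.[CH2:3]=[CH2:11]`. The step drawn here, read from left to right, is a retro-Diels-Alder loss of an alkene from a bicyclooctadiene to an arene.

What is each molecule? The reactant is a bicycle whose two bridgehead carbons, C4 and C5, are joined by three two-carbon bridges: C2-C7 and C6-C10, each drawn double, and the saturated C11-C3. The products are a benzene ring with two substituents and ethene.

What stands at the bridgeheads and beside them? C4 bears chlorine and is bonded to C6, which bears the cyano group. C5 bears one hydrogen. C11 and C3 are methylene carbons.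

Which bonds change? Two bonds break, C4-C11 and C5-C3, and C3-C11 rises to a double bond. C4, C2, C7, C5, C10 and C6 make up a six-membered ring. Within it, C4-C2, C4-C6, C7-C5 and C5-C10, all drawn single in the reactant, gain double-bond character. C2-C7 and C10-C6 are ring bonds of the arene.

A solvent model enters by single points alone, on the geometries optimised in the gas phase; a barrier is counted from the reactant at its lowest located minimum; the level is B3LYP-D3(BJ)/def2-SVP throughout, and the kind of energy is electronic. For this step the calculation gives a barrier of 29.3 kcal/mol in the gas phase and of 29.4 kcal/mol in a conductor-like polarizable continuum model of toluene, a shift of +0.1 kcal/mol with the change of medium. Among the steps counted for the class, 158 in all, the median of the shifts is -0.4 kcal/mol, and -0.6 kcal/mol to -0.1 kcal/mol is the span of eight in ten; this step is one of the counted; it lies above that span. Should a further step of the class come up, to get the barrier in the conductor-like model of toluene, take 0.4 kcal/mol off the one in the gas phase; the margin on that is 0.3 kcal/mol, the farthest that the span runs from its median; no error of a continuum model is in that margin, only the spread of the shift; with 0.3 kcal/mol of margin on 0.4 kcal/mol, eight cases of ten share the sign of the shift, while its size runs from -0.6 kcal/mol to -0.1 kcal/mol. On the present step 29.3 kcal/mol less 0.4 kcal/mol comes out at 28.9 kcal/mol; computed in the conductor-like model of toluene, the barrier is 29.4 kcal/mol; the gap, 0.5 kcal/mol, lies outside the margin; with nothing taken off the gap would be 0.1 kcal/mol: on this step the rule does worse than leaving the barrier as it is.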